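`CC(=O)[C:8]1=[CH:1][C@H:7](C)[S:6](=O)(=O)[CH2:3]1>>CC(=O)[C:8](/[CH:1]=[CH:7]/C)=[CH2:3].O=[S:6]=O`

`C[Si](C)(C)O[C:8]1=[CH:1][C@@H:7](C)[S:6](=O)(=O)[CH2:3]1>>C[Si](C)(C)O[C:8](/[CH:1]=[CH:7]/C)=[CH2:3].O=[S:6]=O`

Taken from left to right as drawn, each of the two reactions is a cheletropic loss of sulfur dioxide from a 3-sulfolene to a diene.

The acetyl member and the trimethylsiloxy member share one skeleton on the left-hand side: a five-membered ring of S6, C3, C8, C1 and C7, with two oxygen atoms on S6, a methyl group on C7 and a double bond between C1 and C8. The right-hand side of each holds two separate molecules: sulfur dioxide, built from S6 and its two oxygen atoms, and an open-chain diene. Both C7-S6 and C3-S6 are gone on that side. C7-C1 rises to a double bond, drawn trans, C8-C3 rises to a double bond, and C1-C8 drops to a single bond. The diene chain runs C3, C8, C1, C7, with C3 as its methylene end. The one group that is changed stands on C8 on both sides: an acetyl group, joined through its carbonyl carbon, in the acetyl member, and a trimethylsiloxy group, joined through its oxygen atom, in the trimethylsiloxy member. The group therefore sits on an atom whose bonds change. That atom has no bond to S6; it lies one bond from C3 and two bonds from C7, the two carbons that part from S6.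

One definition serves both members: right-hand side less left-hand side, taken between the separate, relaxed molecules of the two sides; structures are not part of the comparison: reactants and products are those optimised at B3LYP-D3(BJ)/def2-SVP for both levels; what is compared throughout is the electronic reaction energy in the gas phase; reaction energies are ranked with their signs, the more negative being the lower, and not ranked at 1.0 kcal/mol or less apart.

At B3LYP/def2-SVP, 3.0 kcal/mol is computed as the reaction energy of the acetyl member, 0.1 kcal/mol as that of the trimethylsiloxy member: a difference of 2.9 kcal/mol, and the trimethylsiloxy member lies lower.

At B3LYP-D3(BJ)/def2-SVP the acetyl member shows a reaction energy of 10.8 kcal/mol, the trimethylsiloxy member one of 8.6 kcal/mol; the two differ by 2.2 kcal/mol, with the trimethylsiloxy member the lower.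

The difference, the trimethylsiloxy member's reaction energy less the acetyl member's, is what a formal exchange would cost or give: the trimethylsiloxy member's reaction forwards together with the acetyl member's backwards.

As the level changes, the acetyl member's reaction energy shifts by +7.8 kcal/mol, the trimethylsiloxy member's by +8.5 kcal/mol; the difference between the two changes by 0.7 kcal/mol, from -2.9 kcal/mol to -2.2 kcal/mol.

For 438 counted pairs from 294 reactions of the class, signs aside, the median is 7.8 kcal/mol for a reaction energy's shift and 0.4 kcal/mol for a difference's change, and 1.1 kcal/mol bounds the change in eight pairs out of ten; for the 334 pairs that can be ranked at B3LYP/def2-SVP, the ranking at B3LYP-D3(BJ)/def2-SVP is the same in 312, reversed in none and too close to call in 22; this pair was itself counted for the class.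

For a pair of the class that was not counted, take the difference at B3LYP-D3(BJ)/def2-SVP to be its value at B3LYP/def2-SVP: within 1.1 kcal/mol of that value eight times out of ten; the ranking is kept in 312 of 334 ranked pairs; a difference changes by 0.4 kcal/mol in the median, a reaction energy on its own shifts by 7.8 kcal/mol: at least twice as much; agreement between the two settings is counted; the accuracy of either level is a separate matter.

The rule, applied to this pair, misses by 0.7 kcal/mol, within the 1.1 kcal/mol allowed; the ranking is the same both times: the trimethylsiloxy member lies lower at B3LYP/def2-SVP and at B3LYP-D3(BJ)/def2-SVP.

How often such an estimate holds was counted on some computed cases of the class; for further cases it may hold less often.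

The reaction energies are better taken from ωB97M-V/def2-TZVP, which on the same geometries gives +20.2 kcal/mol for the acetyl member and +16.6 kcal/mol for the trimethylsiloxy member.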